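Start at the reactant end of the path, where no bond has begun to change and there are still two separate molecules: the pyrone `O=c1ccc(C(F)(F)F)co1` and the alkyne `C#Cc1cccs1`. With labels on the reacting atoms, the step as drawn is `O=c1o[cH:5][c:4](C(F)(F)F)[cH:7][cH:3]1.c1csc([C:1]#[CH:2])c1>>O=C1O[C@H:5]2[C:4](C(F)(F)F)=[CH:7][C@@H:3]1[C:1](c1cccs1)=[CH:2]2`. The step drawn here, read from left to right, is a Diels-Alder reaction of a 2-pyrone with an alkyne.

Take the pyrone atom by atom. It is a six-membered ring that holds one oxygen atom, one carbonyl carbon and four further carbons. Those four are the labelled ones, in ring order C3, C7, C4, C5. C3 bears a hydrogen and is bonded to the carbonyl carbon. C7 bears a hydrogen. C4 bears the trifluoromethyl group, the one substituent on the ring apart from the carbonyl oxygen. C5 bears a hydrogen and is bonded to the ring oxygen. As drawn, the double bonds of this diene are C3-C7 and C4-C5, joined by the single bond C7-C4. The trifluoromethyl group therefore stands on a carbon that takes no new bond, directly next to C5, which does take one.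

The alkyne is a terminal one. C2 carries a hydrogen and C1 carries the thienyl group. That group is a five-membered ring of four carbons and one sulfur, attached through a carbon next to the sulfur.

Now the bonds. C3-C1 forms and C5-C2 forms. The alkyne carbon with the thienyl group thus goes to the pyrone carbon next to the carbonyl, and the alkyne carbon with the hydrogen goes to the pyrone carbon next to the ring oxygen. Neither partner has matching ends, so the drawn product is one of two possible pairings. Nothing breaks outright in this step; the rest is a shift of bond order. C7-C4 rises to a double bond. C3-C7 drops to a single bond, and C4-C5 drops to a single bond. C1-C2 goes from a triple bond to a double bond.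

The product `O=C1O[C@@H:5]2[CH:2]=[C:1](c3cccs3)[C@H:3]1[CH:7]=[C:4]2C(F)(F)F` is a bridged bicycle. Its new six-membered all-carbon ring carries the lactone unit, carbonyl carbon plus ring oxygen, as a two-atom bridge across it. C3 and C5 are the bridgehead carbons, each with its hydrogen. C4 keeps the trifluoromethyl group, now on the double bond to C7, and C1 keeps the thienyl group, now on the double bond to C2.

Counted from the complex of the two partners, the energies are electronic, at B3LYP-D3(BJ)/def2-SVP in the gas phase; how far a bond has come is measured by the share made of its change in Wiberg bond order from end to end of the path. 22.3 kcal/mol up to the saddle point, -30.6 kcal/mol from end to end of the path. The saddle point in numbers: C3-C1 3.25 Å (bond order 0.09) and C5-C2 1.85 Å (bond order 0.55). There the two forming bonds have come 32% of their way on the mean; in its class, 234 steps computed alike, the median is 33% and eight of ten lie between 31% and 35%: this step lies at the lower edge of that span, within a point of its end. Up to a reaction energy of -32.0 kcal/mol, their median, these steps make up the more downhill half, with saddle points at a median of 32%; the other half at 34%: in this class the bonds have come less far at the saddle points of the more downhill steps; this step is of the less downhill half. Three classes computed alike, in the order of their median reaction energies, each with that median and with the median of how far the bonds have come at its saddle points: 156 steps of the kind a 1,3-dipolar cycloaddition of a nitrile imine to an alkyne: -108.0 kcal/mol, 15%; this step's own class, 234 steps: -32.0 kcal/mol, 33%; 77 steps of the kind a 1,5-electrocyclisation of a vinyldiazo compound to a 3H-pyrazole: -3.9 kcal/mol, 41%. A next step of this step's class has 2 points to allow for around the class's median: eight of ten or more of its steps keep within that; less far the more downhill that next step is. This step's barrier is better taken from ωB97M-V/def2-TZVP, which on the same geometries gives 30.7 kcal/mol. At ωB97M-V/def2-TZVP the median reaction energy for the 1,5-electrocyclisation of a vinyldiazo compound to a 3H-pyrazole would be about -11 kcal/mol in place of -3.9 kcal/mol.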